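Groups at the reacting atoms, straight off the drawing: `CC[C@H]1[C@H](C)[C@@H:1]2[N:7]=[N:4][C@@:3]1(C)[N:6]=[N:5]2>>CC[C@H]1[C@H](C)[CH:1]=[N:7][N:4]=[C:3]1C.[N:5]#[N:6]`. C3 carries a methyl group and C1 carries a hydrogen, so the two bridgehead carbons are unequally substituted. Next door to C3 sits a ring carbon with an ethyl group; next door to C1 sits a ring carbon with a methyl group. Each of these two neighbours also carries one hydrogen, and they are bonded to each other. The four nitrogens carry no substituents.

As drawn, from left to right, this step is a retro-Diels-Alder loss of dinitrogen from the bicyclic adduct of an azine and an alkene.

Skeleton, for later me. The reactant has three bridges of two atoms each, and any two of them make up a six-membered ring. C1 and C3 are the bridgeheads that they share. One bridge is N7-N4, drawn as a double bond, with N7 on C1 and N4 on C3. The second is N6-N5, also drawn as a double bond, with N5 on C1 and N6 on C3. The third is the carbon bridge with the ethyl and methyl groups, joined by a single bond.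

Now the changes. Two bonds break, C3-N6 and N5-C1, and these are exactly the two bonds that tie the N6-N5 bridge to the bridgeheads. With both gone, N5 and N6 leave as dinitrogen, `[N:5]#[N:6]`, and N6-N5 rises to the triple bond. No bond forms between atoms that were unbonded in the reactant.

What stays behind is the six-membered ring `CC[C@@H]1[C:3](C)=[N:4][N:7]=[CH:1][C@H]1C`, made of C1, N7, N4, C3 and the two carbons of the carbon bridge. Within it, C3-N4 rises to a double bond, C1-N7 rises to a double bond, and N7-N4 drops to a single bond. The hydrogen stays on C1 and the methyl group stays on C3. C1 and C3 are drawn as stereocentres in the reactant and are stereocentres no longer in the ring product. The carbons bearing the ethyl group and the methyl group of the bridge keep their substituents.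

Where on its path does the saddle point of this step lie, measured on C3-N6 and N5-C1?

How far a bond has come means the share that it has made of its change in Wiberg bond order between the path's two ends; energies are electronic, at B3LYP-D3(BJ)/def2-SVP, in the gas phase, counted from the minimum at the reactant end of the path. The barrier comes to 10.2 kcal/mol, the reaction energy to -29.8 kcal/mol. At the saddle point C3-N6 measures 1.85 Å (bond order 0.53) and N5-C1 measures 1.80 Å (bond order 0.58). On the mean the two breaking bonds have come 43% of their way at the saddle point; the 376 steps of its class computed alike show a median of 39%, eight of ten between 36% and 42%: this step lies at the upper edge of that span, within a point of its end. Cut in two at their median reaction energy, -35.3 kcal/mol, these steps stand so: the more downhill half has its saddle points at a median of 38%, the other half at 39%: within a point of each other: in this class the two halves do not part; this step is of the less downhill half. Its class beside two others computed alike, in the order of their median reaction energies; each gives that median and the median of how far the bonds have come at the saddle points: this step's own class, 376 steps: -35.3 kcal/mol, 39%; 507 steps of the kind a 1,3-dipolar cycloaddition of an azide to an alkene: -20.3 kcal/mol, 35%; 47 steps of the kind an addition of a carboxylic acid to a carbodiimide over a ring of six, giving the O-acylisourea: -5.9 kcal/mol, 48%. A next step of this step's class has 3 points to allow for around the class's median: eight of ten or more of its steps keep within that.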